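`C[C:8]([CH3:4])=[C:5](C)[C:3](c1ccccc1Cl)=[O:1]`

Notes to self on this enone with the chlorinated aryl ring. Start from the carbonyl carbon C3: it carries O1 as a double-bonded oxygen, C5, and a phenyl ring with a chlorine on the ring carbon next to the point of attachment. C5 carries a methyl group and is double-bonded to C8. C8 carries two methyl groups; C4 is the carbon of one of them, and H4 is one of its three hydrogens. So C4 and O1 are linked through the chain C8, C5, C3. The reaction as drawn: `C[C:8]([CH3:4])=[C:5](C)[C:3](c1ccccc1Cl)=[O:1]>>C[C:8](=[CH2:4])/[C:5](C)=[C:3](/c1ccccc1Cl)[OH:1]`. The step drawn here, read from left to right, is a [1,5] sigmatropic shift of hydrogen from a methyl group, cis to the carbonyl group, to the oxygen of an enone or enal, giving a dienol.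

Reading the right-hand side against the left: O1 now holds the former H4 as a hydroxyl group, C4 is a methylene end on C8, and C3 still carries the ring. H4-O1 forms and H4-C4 breaks. C4-C8 rises to a double bond, C8-C5 drops to a single bond, C5-C3 rises to a double bond, and C3-O1 drops to a single bond. The second methyl group on C8, the methyl group on C5 and the chlorinated ring take no part in the bond changes as drawn.

Two conventions for later me. Here the level is B3LYP-D3(BJ)/def2-SVP in the gas phase, energies are told in electronic energy and a barrier is measured from the minimum at the reactant end of the path, save where something else is named. By bond order is meant the Wiberg bond order in the IAO basis.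

Keep an eye on H4 and its bonds to C4 and O1: at 2% of the stretch of the path in which the bonds change, the electronic energy at B3LYP-D3(BJ)/def2-SVP in the gas phase is 9.2 kcal/mol above the minimum at the reactant end of the path, with H4-O1 at 1.87 Å (bond order 0.04), H4-C4 at 1.10 Å (0.89).

Where does the transition state lie? The transition state lies at 45% of the stretch of the path in which the bonds change. What lengths and bond orders do H4-O1 and H4-C4 have at that point? At 45% of the stretch of the path in which the bonds change, the electronic energy at B3LYP-D3(BJ)/def2-SVP in the gas phase is 26.6 kcal/mol above the minimum at the reactant end of the path, with H4-O1 at 1.24 Å (bond order 0.42), H4-C4 at 1.38 Å (0.43). How high is that point? The climb comes out as a 26.6 kcal/mol barrier at B3LYP-D3(BJ)/def2-SVP in the gas phase, in electronic energy, above the minimum at the reactant end of the path. Beside it stands a 29.7 kcal/mol barrier at ωB97M-V/def2-TZVP//B3LYP-D3(BJ)/def2-SVP in the gas phase, in electronic energy, above the minimum at the reactant end of the path. How far have the changing bonds moved on the bond-order scale at the transition state? At the transition state the two forming and breaking bonds stand, on average, at 54% of their change in bond order; under 40% counts as early and over 60% as late, so it is central; the per cent of the stretch measures something else, the place on the way. The path has a single stage.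

Past the barrier, look again at H4, C4 and O1: at 92% of the stretch of the path in which the bonds change, the electronic energy at B3LYP-D3(BJ)/def2-SVP in the gas phase is 15.6 kcal/mol above the minimum at the reactant end of the path, with H4-O1 at 0.98 Å (bond order 0.75), H4-C4 at 1.84 Å (0.08). The path goes on beyond the point at 92% of that stretch: the energy there is still 5.2 kcal/mol above the minimum at the product end of the path. The calculation gives a reaction energy of 10.4 kcal/mol at B3LYP-D3(BJ)/def2-SVP in the gas phase, in electronic energy, between the minima at the two ends of the path.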